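`OO[C:4](=[CH2:6])[CH2:9][CH2:1][OH:7]`

Six atoms carry every change in this step: H7, O7, C1, C9, C4 and C6, and at the saddle point the reacting atoms form a ring of six. The reactant is `OO[C:4](=[CH2:6])[CH2:9][CH2:1][OH:7]`. Its hydroxyl group, O7 with H7, stands on C1; C1 is joined to the methylene C9; C9 is joined to C4, which bears the hydroperoxy group and is doubly bonded to the methylene end C6.

What happens around that ring? The hydrogen H7 changes its partner: O7-H7 breaks and C6-H7 forms. The chain is cut where C1-C9 breaks. C1-O7 rises to a double bond, C9-C4 rises to a double bond, and C4-C6 drops to a single bond. The hydroperoxy group stays on C4 throughout.

What is left when the ring has opened? Two molecules: `[O:7]=[CH2:1]`, built from C1 and O7, and `OO[C:4]([CH3:6])=[CH2:9]`, in which C6 has become a methyl group and C9 is the new methylene end of the double bond.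

On which structures do the energies rest? The saddle point and the minima on both sides of it were optimised at one level, and every other level is a single point on those structures. The convention comes next: the level is B3LYP-D3(BJ)/def2-SVP in the gas phase and the energies are given in electronic energy, unless something else is named; a barrier is counted from the minimum at the reactant end of the path.

Three things are open. What does the dispersion term do to the barrier? What does the change to each of the two other levels do to it? And how high is the barrier at each of the four levels?

The dispersion term is taken alone to begin with: at B3LYP-D3(BJ)/def2-SVP, in electronic energy, the D3(BJ) dispersion term moves the barrier, counted from the minimum at the reactant end of the path, by 0.2 kcal/mol, which counts as about the same.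

Next comes the change to another level with another basis set, on the same optimised structures. In the calculation, set against B3LYP-D3(BJ)/def2-SVP, M06-2X/def2-TZVP//B3LYP-D3(BJ)/def2-SVP raises the barrier, counted from the minimum at the reactant end of the path, by 6.4 kcal/mol, both in electronic energy in the gas phase.

The remaining level is treated in the same way. Here, set against B3LYP-D3(BJ)/def2-SVP, ωB97M-V/def2-TZVP//B3LYP-D3(BJ)/def2-SVP raises the barrier, counted from the minimum at the reactant end of the path, by 5.7 kcal/mol, both in electronic energy in the gas phase.

With the shifts told, how high is the barrier itself at each level? For this saddle point, the barrier in electronic energy above the minimum at the reactant end of the path in the gas phase, always with the saddle point and the minima on both sides as optimised at B3LYP-D3(BJ)/def2-SVP, comes to 32.9 kcal/mol at B3LYP-D3(BJ)/def2-SVP, 33.1 kcal/mol at B3LYP/def2-SVP, 39.3 kcal/mol at M06-2X/def2-TZVP and 38.6 kcal/mol at ωB97M-V/def2-TZVP.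

Where do the two products lie relative to the reactant? That is a separate question, asked between the two minima. At the geometry's own level the computed result is a reaction energy in electronic energy between the minima at the two ends of the path at B3LYP-D3(BJ)/def2-SVP in the gas phase that comes to 10.8 kcal/mol. Leaving the dispersion term out gives a reaction energy in electronic energy between the minima at the two ends of the path at B3LYP/def2-SVP//B3LYP-D3(BJ)/def2-SVP in the gas phase that comes to 10.1 kcal/mol. The single points at the third level yield a reaction energy in electronic energy between the minima at the two ends of the path at M06-2X/def2-TZVP//B3LYP-D3(BJ)/def2-SVP in the gas phase that comes to 13.3 kcal/mol. For the fourth level the calculation finds a reaction energy in electronic energy between the minima at the two ends of the path at ωB97M-V/def2-TZVP//B3LYP-D3(BJ)/def2-SVP in the gas phase that comes to 12.3 kcal/mol.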